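Look with me at the reactant, `C[C:9]1=[C:4](C=O)[C@H:2]2CC[C@@H:3]1[C:8]2=[O:5]`, and start with what sits on and next to the reacting atoms. C4 carries a formyl group, C9 carries a methyl group, and these two carbons share a ring double bond. Beside them stand C2 and C3, each bearing one hydrogen: C2 is joined to C4, C3 is joined to C9, and both are joined to C8. What is C8? It is a ketone carbon, double-bonded to O5, and it bridges C2 and C3 on its own. The other link between C2 and C3 is a chain of two methylene groups. Count C2, C4, C9, C3 and the two methylene carbons and you have a six-membered ring, with the ketone carbon as a one-carbon bridge across it.

Now the reaction as drawn: `C[C:9]1=[C:4](C=O)[C@H:2]2CC[C@@H:3]1[C:8]2=[O:5]>>C[C:9]1=[CH:3]CC[CH:2]=[C:4]1C=O.[C-:8]#[O+:5]`. What leaves? The whole bridge, C8 with O5, comes away as carbon monoxide. What stays? The six-membered ring, with the formyl group still on C4 and the methyl group still on C9. One molecule goes in and two come out. C2-C8 and C3-C8 break, and those are the only bonds lost outright. Nothing new forms between atoms that were apart. How do C2 and C3 make up for what they give away? Each keeps its hydrogen and takes a double bond to a ring neighbour: C2-C4 rises to a double bond, and C9-C3 rises to a double bond. Then C4-C9 drops to a single bond, and the ring ends with two double bonds joined through that single bond. C8 ends as the carbon of carbon monoxide, drawn with a triple bond to O5, a formal minus on C8 and a formal plus on O5. How high is the barrier to all this?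

No structure was relaxed in a solvent: each number there rests on single points at the gas-phase geometries and is set against the gas phase; energies are electronic, at B3LYP-D3(BJ)/def2-SVP, the barrier counted from the minimum at the reactant end of the path; 0.5 kcal/mol or less counts as about the same. The calculation gives the step a barrier of 34.0 kcal/mol in the gas phase. Acetonitrile raises the barrier by 1.7 kcal/mol in the conductor-like model and raises it by 2.7 kcal/mol in SMD. Toluene raises the barrier by 1.0 kcal/mol in the conductor-like model and raises it by 2.0 kcal/mol in SMD. Of the two solvents in the conductor-like model, acetonitrile gives the higher barrier, by 0.7 kcal/mol. By charge is meant the IAO charge. The labelled atoms are the bridgehead carbons C2 and C3, the ring alkene carbons C4 and C9, the bridge carbon C8 and its oxygen O5: at them C2-C8 and C3-C8 break, C2-C4 and C9-C3 rise to double bonds, C4-C9 drops to a single bond, and C8-O5 rises to a triple bond. The labelled atoms bear 0.51 e less charge, whatever its sign, at the transition state than at the reactant end of the path. Take 100 steps computed alike whose labelled atoms bear over 0.10 e less charge, signs aside, at the transition state: acetonitrile in the conductor-like model lowers the barrier in 31 of them, leaves it about the same in 37 and raises it in 32; this step is among the 32 with the higher barrier; in SMD acetonitrile raises this step's barrier.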